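The question: how high is the barrier of the step `O[CH:7]=[CH2:3].C[CH:9]=[N+:2]=[CH-:1]>>C[CH:9]1[N:2]=[CH:1][CH2:3][CH:7]1O` at each of three levels of theory?

In `[CH2:3]=[CH:7]O` the hydroxyl group stands on C7, and the other carbon of the double bond, C3, is a methylene end. In `[CH-:1]=[N+:2]=[CH:9]C` C9 carries a methyl group and a hydrogen and is doubly bonded to N2, which bears the formal positive charge. N2 is also doubly bonded to C1, which carries one hydrogen and the formal negative charge. The product `C[CH:9]1[N:2]=[CH:1][CH2:3][CH:7]1O` holds a ring of five atoms: C9, N2, C1, C3 and C7, with the hydroxyl group still on C7 and the methyl group still on C9.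

Two bonds form: C3-C1 and C7-C9. C7-C3 drops to a single bond, and C9-N2 drops to a single bond.

The saddle point of this step and the minima on both sides were optimised at B3LYP-D3(BJ)/def2-SVP. Each other level is a single point on those structures. How high is the barrier at the level of the optimisation? What do M06-2X/def2-TZVP and ωB97M-V/def2-TZVP give for the same saddle point? In which direction, and by how much, does each of them differ from the level of the optimisation?

Throughout, energies are given in electronic energy at B3LYP-D3(BJ)/def2-SVP in the gas phase, unless something else is named, and a barrier is counted from the separated molecules. For this step the calculation has an 8.8 kcal/mol barrier in electronic energy above the separated molecules at B3LYP-D3(BJ)/def2-SVP in the gas phase. The first single point gives an 11.9 kcal/mol barrier in electronic energy above the separated molecules at M06-2X/def2-TZVP//B3LYP-D3(BJ)/def2-SVP in the gas phase. From the second single point comes a 12.0 kcal/mol barrier in electronic energy above the separated molecules at ωB97M-V/def2-TZVP//B3LYP-D3(BJ)/def2-SVP in the gas phase.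

Now the differences from the level of the optimisation, in the same order. Going from B3LYP-D3(BJ)/def2-SVP to M06-2X/def2-TZVP//B3LYP-D3(BJ)/def2-SVP, in electronic energy in the gas phase, raises the barrier, counted from the separated molecules, by 3.1 kcal/mol. For the second single point, going from B3LYP-D3(BJ)/def2-SVP to ωB97M-V/def2-TZVP//B3LYP-D3(BJ)/def2-SVP, in electronic energy in the gas phase, raises the barrier, counted from the separated molecules, by 3.3 kcal/mol.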